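`C[N+:3](C)([CH2:4][C:6](C(F)(F)C(F)(F)F)=[CH2:2])[O-:9]`

Two methyl groups, the oxygen O9 and the methylene carbon C4 sit on the nitrogen N3 of the reactant, and C4 is joined to C6, which bears a pentafluoroethyl group and a double bond to the terminal methylene C2: `C[N+:3](C)([CH2:4][C:6](C(F)(F)C(F)(F)F)=[CH2:2])[O-:9]>>C[N:3](C)[O:9][CH2:2][C:6](C(F)(F)C(F)(F)F)=[CH2:4]`. The step drawn here, read from left to right, is a [2,3]-Meisenheimer rearrangement of an allylic amine oxide.

In the reactant, N3 carries a formal positive charge and O9 a formal negative charge, on one neutral molecule. The atoms O9, N3, C4, C6 and C2 form an open chain of five. C2 and C4 are unsubstituted methylene carbons with two hydrogens each, and C6 holds the only fluorinated group, with two fluorines on its inner carbon and three on its outer one. The new bond joins the two ends of that chain: C2-O9 forms. C4-N3 breaks in the same step. C6-C4 rises to a double bond, and C2-C6 drops to a single bond. In the product, neither N3 nor O9 has a formal charge, O9 bears N3 and C2, and C4 is now the terminal methylene.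

In this class one molecule passes through the saddle point; level, geometries and harmonic frequencies: B3LYP-D3(BJ)/def2-SVP, gas phase; both barriers count from the reactant at its lowest located minimum. A barrier with zero-point energy is the electronic barrier plus the change in the energy that vibrations retain at absolute zero. This step's barrier: 9.5 kcal/mol in electronic energy, 8.1 kcal/mol with zero-point energy; the correction is -1.4 kcal/mol. Over 91 counted steps of the class: a median correction of -1.5 kcal/mol, -1.9 kcal/mol to -0.9 kcal/mol for four in five; this step's correction lies inside that range. The rule to carry over: electronic barrier less 1.5 kcal/mol gives the barrier with zero-point energy, within 0.6 kcal/mol for at least four in five counted steps. Applied here the rule yields 8.0 kcal/mol, the calculation 8.1 kcal/mol; that leaves 0.1 kcal/mol, which is inside the margin. On the same geometries the more reliable ωB97M-V/def2-TZVP gives this step an electronic barrier of 18.8 kcal/mol.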